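Student: Which bonds change in this step, and what comes out of it?

Tutor: Start from the drawing, `N[CH:1]([NH:9][N:8]=O)[CH3:7]>>[H]/[N:9]=[CH:1]/N.O=[N:8][CH3:7]`. The reactant is one open-chain molecule of six non-hydrogen atoms, with no ring as drawn and no formal charge. C1 carries an amino group, one hydrogen, the methyl carbon C7 and the nitrogen N9. N9 bears one hydrogen and is joined to N8, and N8 bears a doubly bonded oxygen. A carbon-nitrogen bond forms, a carbon-carbon bond breaks, a nitrogen-nitrogen bond breaks and a carbon-nitrogen single bond becomes a double bond: this pattern the step shares with the other members of its class, steps that start from one molecule, all from a public data set, all recomputed at one level. The sorting looks at the changing bonds and at which of them share an atom, at nothing beyond in the molecule; the members hold up to 9 non-hydrogen atoms.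

Now put labels on that pattern. On the carbon side, C1-C7 breaks and C7-N8 forms: the methyl group bonded to C1 in the reactant is bonded to N8 in the product. On the nitrogen side, N9-N8 breaks and C1-N9 rises to a double bond. The reacting atoms are C1, C7, N8 and N9, and at the saddle point they form a ring of four atoms. One molecule enters and two leave. In `[H]/[N:9]=[CH:1]/N`, C1 now bears the amino group, a hydrogen and the double bond to N9, and N9 bears a hydrogen. In `[CH3:7][N:8]=O`, N8 now bears the methyl carbon C7 and the oxygen.

The two barriers told here count from the minimum at the reactant end of the path; in this class one molecule passes through the saddle point; all at B3LYP-D3(BJ)/def2-SVP in the gas phase, the geometries and harmonic frequencies too. Zero-point energy is what a molecule's vibrations keep at absolute zero; a barrier takes in its change from starting point to saddle point. This step's barrier goes from 71.2 kcal/mol in electronic energy to 67.9 kcal/mol with zero-point energy: by -3.3 kcal/mol. Among 55 steps of this class the correction runs from -3.9 kcal/mol to -1.9 kcal/mol in four cases of five, with -3.0 kcal/mol as its median; the step told here lies inside that range. On a further step of the class take 3.0 kcal/mol off the electronic barrier and keep a margin of 1.1 kcal/mol: that held in at least four of five counted steps. Tried on this step: 71.2 kcal/mol with 3.0 kcal/mol taken off comes to 68.2 kcal/mol; the calculation gives 67.9 kcal/mol: 0.3 kcal/mol off, inside the margin.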